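`COC(=O)OC(C)(C)[C:4]#[CH:5].C1CO[BH:7]O1`

C4 and C5 are the two carbons of a triple bond, and different groups sit on them. C5 is the end of the chain and carries one hydrogen. C4 is bonded to a carbon that bears two methyl groups and an oxygen, and that oxygen belongs to a methyl carbonate group. The second molecule is a five-membered ring of B7, two oxygens and two methylene carbons, and B7 carries H7 beside its two ring oxygens. The reaction as drawn is `COC(=O)OC(C)(C)[C:4]#[CH:5].C1CO[BH:7]O1>>COC(=O)OC(C)(C)/[CH:4]=[CH:5]/[B:7]1OCCO1`.

As drawn, from left to right, this step is a hydroboration of an alkyne by a free monomeric borane, boron and hydrogen adding to one side over four centres.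

Which bonds are new on the product side? C5-B7 forms, and it joins the boron of the ring to the end of the chain. C4-H7 forms as well.

Which bond is gone? B7-H7 breaks, and H7 passes from B7 to C4.

What stands on the right of the arrow? One molecule, `COC(=O)OC(C)(C)/[CH:4]=[CH:5]/[B:7]1OCCO1`, holds the chain and the ring. C5-C4 is drawn triple on the left and double on the right.

What sits at each reacting atom in that molecule? C5 has its original hydrogen and B7. C4 has the former H7 and the carbon with the two methyl groups and the carbonate oxygen. B7 has C5 and the two ring oxygens. Across the double bond, B7 and the carbon bearing the carbonate oxygen are drawn trans.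

One set of geometries, optimised at B3LYP-D3(BJ)/def2-SVP, serves both levels; electronic energies in the gas phase are used throughout; each reaction energy is taken between the separate, relaxed molecules of the two sides.

This step's reaction energy reads -49.9 kcal/mol at M06-2X/def2-TZVP and -51.8 kcal/mol at ωB97M-V/def2-TZVP, a shift of -1.9 kcal/mol.

For this class (155 counted steps), the shift has a median of -1.9 kcal/mol, eight of ten from -2.3 kcal/mol to -1.5 kcal/mol; among those counted, this step lies inside that span.

Given a further step of the class, the reaction energy at ωB97M-V/def2-TZVP is estimated as the one at M06-2X/def2-TZVP less 1.9 kcal/mol, give or take 0.4 kcal/mol (how far that span reaches from its median); that margin is on the change of level alone.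

Worked on this step, -49.9 kcal/mol less 1.9 kcal/mol makes -51.8 kcal/mol: the value at ωB97M-V/def2-TZVP, to the tenth; the rule aside, 1.9 kcal/mol separates the value at M06-2X/def2-TZVP from the value at ωB97M-V/def2-TZVP.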